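Notes to self on a fragmentation step, starting from the drawing: `[H]/[N:5]=[C:4](/C=C)[CH2:6][CH:2](C)[OH:7]`. The imine carbon C4 carries a vinyl group, the imine nitrogen N5 (which already has one hydrogen) and the methylene C6. C6 is bonded to the carbinol carbon C2, which bears a methyl group and the hydroxyl oxygen O7 with its hydrogen H7. Counting along the chain, N5, C4, C6, C2, O7 and H7 follow one another, and the two ends of that chain are the nitrogen and the hydroxyl hydrogen.

The products are `C[CH:2]=[O:7]` and `C=C[C:4]([NH2:5])=[CH2:6]`. Reading the two sides against each other gives the bookkeeping. N5-H7 forms. O7-H7 breaks, and C2-C6 breaks, which is what splits the molecule into two fragments. C2-O7 rises to a double bond, giving the aldehyde. C6-C4 rises to a double bond, and C4-N5 drops to a single bond, so the imine ends up as an amino group on a carbon that now sits within a conjugated diene. At the saddle point the reacting atoms form a ring of six atoms.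

Open questions for this page: how high is the barrier, and how does its value differ from one level to another when the structures are kept as they are? What does the dispersion term do to it?

Convention, to be fixed once: barriers are counted from the minimum at the reactant end of the path; unless something else is named they are given in electronic energy, in the gas phase, at B3LYP-D3(BJ)/def2-SVP. All structures on the path were optimised at B3LYP-D3(BJ)/def2-SVP; every other level is a single point on those structures.

At the geometry's own level the calculation finds a 35.3 kcal/mol barrier in electronic energy above the minimum at the reactant end of the path at B3LYP-D3(BJ)/def2-SVP in the gas phase. The other end of the path comes with a reaction energy in electronic energy between the minima at the two ends of the path at B3LYP-D3(BJ)/def2-SVP in the gas phase that comes to 10.1 kcal/mol.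

Next, the same level with the dispersion correction left out, which yields a 35.9 kcal/mol barrier in electronic energy above the minimum at the reactant end of the path at B3LYP/def2-SVP//B3LYP-D3(BJ)/def2-SVP in the gas phase. On the correction itself: at B3LYP-D3(BJ)/def2-SVP, in electronic energy, the D3(BJ) dispersion term moves the barrier, counted from the minimum at the reactant end of the path, by 0.6 kcal/mol, which counts as about the same. The matching energy of reaction is a reaction energy in electronic energy between the minima at the two ends of the path at B3LYP/def2-SVP//B3LYP-D3(BJ)/def2-SVP in the gas phase that comes to 8.9 kcal/mol.

Two levels remain. The single points of the next level give a 41.1 kcal/mol barrier in electronic energy above the minimum at the reactant end of the path at M06-2X/def2-TZVP//B3LYP-D3(BJ)/def2-SVP in the gas phase. Against the geometry's own level, going from B3LYP-D3(BJ)/def2-SVP to M06-2X/def2-TZVP//B3LYP-D3(BJ)/def2-SVP, in electronic energy in the gas phase, raises the barrier, counted from the minimum at the reactant end of the path, by 5.8 kcal/mol. Alongside it stands a reaction energy in electronic energy between the minima at the two ends of the path at M06-2X/def2-TZVP//B3LYP-D3(BJ)/def2-SVP in the gas phase that comes to 13.0 kcal/mol.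

For the remaining level I have a 41.7 kcal/mol barrier in electronic energy above the minimum at the reactant end of the path at ωB97M-V/def2-TZVP//B3LYP-D3(BJ)/def2-SVP in the gas phase. Its end points yield a reaction energy in electronic energy between the minima at the two ends of the path at ωB97M-V/def2-TZVP//B3LYP-D3(BJ)/def2-SVP in the gas phase that comes to 12.5 kcal/mol. As for the shift, going from B3LYP-D3(BJ)/def2-SVP to ωB97M-V/def2-TZVP//B3LYP-D3(BJ)/def2-SVP, in electronic energy in the gas phase, raises the barrier, counted from the minimum at the reactant end of the path, by 6.4 kcal/mol.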